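`CC1(Cc2ccccc2)C[C:7](=[O+:8][O-:1])C1`

What does this step change at its reacting atoms, and how high is its barrier? Two ring methylene groups sit next to C7, and O8 sits on C7 with O1 bonded to O8 at the end of the chain: `CC1(Cc2ccccc2)C[C:7](=[O+:8][O-:1])C1>>CC1(Cc2ccccc2)C[C:7]2(C1)[O:8][O:1]2`. The step drawn here, read from left to right, is a closure of a carbonyl oxide to a dioxirane. The reactant is a cyclobutane, and C7 is one of its four ring atoms. The remaining ring atom, bonded to both methylene groups, bears a methyl group and a benzyl group. As drawn, C7 carries no hydrogen and is doubly bonded to O8. O8 carries a formal positive charge, and O1, bonded to O8 alone, carries a formal negative charge. One bond forms in the step: C7-O1, which joins the ring carbon to the terminal oxygen. C7-O8 drops to a single bond. The product is a neutral spiro compound, in which a new three-membered ring of C7, O8 and O1 shares C7 with the four-membered ring, and C7 now bears two single bonds to oxygen. Both barriers count from the reactant at its lowest located minimum, at B3LYP-D3(BJ)/def2-SVP in the gas phase, with geometries and harmonic frequencies of that level; in this class one molecule passes through the saddle point. The zero-point energy is the vibrational energy left at absolute zero; the saddle point's share less the starting point's is added to the electronic barrier. The correction of -0.8 kcal/mol carries this step's electronic barrier, 19.2 kcal/mol, to the barrier with zero-point energy, 18.4 kcal/mol. 32 steps of the class are counted: their median correction is -0.9 kcal/mol, and four of five run from -1.4 kcal/mol to -0.7 kcal/mol; this step's correction lies inside that range. Take 0.9 kcal/mol off a further step's electronic barrier to estimate its barrier with zero-point energy; of the class's counted steps at least four in five lay within the margin, 0.5 kcal/mol. On this step the rule predicts 18.3 kcal/mol, the calculation finds 18.4 kcal/mol, 0.1 kcal/mol away, inside the margin.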